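Exam question: which bonds change between the named atoms in `[BH3-:7][NH3+:6].C/[CH:4]=[N:9]/c1ccc(OC(F)(F)F)cc1>>[BH2:7][NH2:6].C[CH2:4][NH:9]c1ccc(OC(F)(F)F)cc1`, and how high is the barrier of this step?

In the imine `C/[CH:4]=[N:9]/c1ccc(OC(F)(F)F)cc1`, C4 bears a methyl group and one hydrogen and is joined by a double bond to N9. N9 bears a benzene ring and no hydrogen; that six-membered ring carries a trifluoromethoxy group para to N9. In the amine borane `[BH3-:7][NH3+:6]`, boron and nitrogen are joined by a single bond. B7 bears three hydrogens, H7 among them, and a formal negative charge; N6 bears three hydrogens, H6 among them, and a formal positive charge. As drawn, from left to right, this step is a transfer of two hydrogens from an amine borane to an imine.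

The hydrogen H7 passes from boron to carbon: B7-H7 breaks and H7-C4 forms. The hydrogen H6 passes from one nitrogen to the other: H6-N6 breaks and H6-N9 forms. The two hydrogens start on neighbouring atoms of the amine borane and end on neighbouring atoms of the imine. In the same step, C4-N9 drops to a single bond. The methyl group, the benzene ring and the trifluoromethoxy group stand unchanged on both sides of the arrow.

In `C[CH2:4][NH:9]c1ccc(OC(F)(F)F)cc1`, C4 now bears two hydrogens beside its methyl group, which makes an ethyl group on nitrogen, and N9 bears one hydrogen beside the benzene ring. The other product, `BN`, has two hydrogens on boron and two on nitrogen, and as drawn it carries no formal charges.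

Geometries from B3LYP-D3(BJ)/def2-SVP; on them electronic energies in the gas phase, barriers from the separated molecules. The barrier of this step: 2.4 kcal/mol at B3LYP-D3(BJ)/def2-SVP; 9.7 kcal/mol at ωB97M-V/def2-TZVP; the move, +7.3 kcal/mol. Over 52 steps of the class, computed alike, that change has a median of +7.1 kcal/mol; its middle eight tenths run from +6.5 kcal/mol to +8.6 kcal/mol: this step lies inside that span. The barrier at B3LYP-D3(BJ)/def2-SVP with the class's median added came within 1.5 kcal/mol of the barrier at ωB97M-V/def2-TZVP in eight of ten or more of these steps: allow for as much on a next step of the class. For this step too the sum came within the allowance: 9.5 kcal/mol, 0.2 kcal/mol from its barrier at ωB97M-V/def2-TZVP; without the median added the miss is 7.3 kcal/mol; this step is one of the 52 steps counted.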